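The question is how high the barrier of the step below is, and how far that number differs from one level of theory to another.

On the left of the labelled reaction `COC/[CH:4]=[CH:7]/[CH2:2][SiH:3](C)C>>COC[C@H:4]([CH:7]=[CH2:2])[SiH:3](C)C`, the silicon Si3 bears one hydrogen and two methyl groups and is bonded to the methylene C2; C2 is joined to C7, and C7 is double-bonded to C4, which carries the methoxymethyl group. On the right, Si3 is bonded to C4, next to that same methoxymethyl group, and C7 is double-bonded to C2, now a methylene end. So the Si3-C4 bond forms and the Si3-C2 bond breaks, C2-C7 rises to a double bond and C7-C4 drops to a single bond. As drawn, from left to right, this step is a 1,3-silyl shift of an allylsilane.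

The saddle point and the minima on both sides were optimised at B3LYP-D3(BJ)/def2-SVP, and every other level is a single point on those geometries. How high is the barrier at that level, and what does each single point do to it? The level is B3LYP-D3(BJ)/def2-SVP in the gas phase and the energies are given in electronic energy, unless something else is named; a barrier is counted from the reactant at its lowest located minimum.

The first single point swaps the basis set alone, and in the calculation going from B3LYP-D3(BJ)/def2-SVP to B3LYP-D3(BJ)/def2-TZVP//B3LYP-D3(BJ)/def2-SVP, in electronic energy in the gas phase, lowers the barrier, counted from the reactant at its lowest located minimum, by 1.2 kcal/mol. Two further levels use a second functional. There, going from B3LYP-D3(BJ)/def2-SVP to M06-2X/6-31G(d)//B3LYP-D3(BJ)/def2-SVP, in electronic energy in the gas phase, lowers the barrier, counted from the reactant at its lowest located minimum, by 1.7 kcal/mol, and going from B3LYP-D3(BJ)/def2-SVP to M06-2X/def2-TZVP//B3LYP-D3(BJ)/def2-SVP, in electronic energy in the gas phase, lowers the barrier, counted from the reactant at its lowest located minimum, by 3.1 kcal/mol. The remaining two levels use a third functional. With these, going from B3LYP-D3(BJ)/def2-SVP to PBE0-D3(BJ)/def2-SVP//B3LYP-D3(BJ)/def2-SVP, in electronic energy in the gas phase, lowers the barrier, counted from the reactant at its lowest located minimum, by 2.4 kcal/mol, and going from B3LYP-D3(BJ)/def2-SVP to PBE0-D3(BJ)/def2-TZVP//B3LYP-D3(BJ)/def2-SVP, in electronic energy in the gas phase, lowers the barrier, counted from the reactant at its lowest located minimum, by 4.2 kcal/mol.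

As for the computed height of the barrier itself, keeping the structures of the saddle point and of the minima on both sides as B3LYP-D3(BJ)/def2-SVP gave them, the barrier in electronic energy above the reactant at its lowest located minimum in the gas phase is 50.7 kcal/mol at B3LYP-D3(BJ)/def2-SVP, 49.4 kcal/mol at B3LYP-D3(BJ)/def2-TZVP, 49.0 kcal/mol at M06-2X/6-31G(d), 47.5 kcal/mol at M06-2X/def2-TZVP, 48.3 kcal/mol at PBE0-D3(BJ)/def2-SVP and 46.4 kcal/mol at PBE0-D3(BJ)/def2-TZVP.

What separates the two sides of the step? At the level of the geometry and on its partner with the other basis set, the calculation finds a 0.1 kcal/mol reaction energy in electronic energy between the separate, relaxed molecules of the two sides at B3LYP-D3(BJ)/def2-SVP in the gas phase and a 1.5 kcal/mol reaction energy in electronic energy between the separate, relaxed molecules of the two sides at B3LYP-D3(BJ)/def2-TZVP//B3LYP-D3(BJ)/def2-SVP in the gas phase. The two levels of the second functional give a 0.4 kcal/mol reaction energy in electronic energy between the separate, relaxed molecules of the two sides at M06-2X/6-31G(d)//B3LYP-D3(BJ)/def2-SVP in the gas phase and a 1.0 kcal/mol reaction energy in electronic energy between the separate, relaxed molecules of the two sides at M06-2X/def2-TZVP//B3LYP-D3(BJ)/def2-SVP in the gas phase. The two levels of the third functional give a 0.5 kcal/mol reaction energy in electronic energy between the separate, relaxed molecules of the two sides at PBE0-D3(BJ)/def2-SVP//B3LYP-D3(BJ)/def2-SVP in the gas phase and a 1.9 kcal/mol reaction energy in electronic energy between the separate, relaxed molecules of the two sides at PBE0-D3(BJ)/def2-TZVP//B3LYP-D3(BJ)/def2-SVP in the gas phase.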